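`c1cncc(C[C:4](c2cccs2)=[O:3])c1.[RuH2:5]<-1<-2(<-[P](C)(CC[NH:6]2CC[P]1(C)C)C)<-[C-]#[O+]`

A: Both sides of the step keep the thiophene ring on C4 and the pyridine ring at the end of a methylene link, and Ru5 keeps its second hydride.

B: N6 also stays bonded to Ru5 on both sides. Can we see the whole step?

A: Here it is, the ruthenium hydride complex and the ketone: `c1cncc(C[C:4](c2cccs2)=[O:3])c1.[RuH2:5]<-1<-2(<-[P](C)(CC[NH:6]2CC[P]1(C)C)C)<-[C-]#[O+]>>c1cncc(C[C@@H:4](c2cccs2)[O-:3])c1.[RuH+:5]<-1<-2(<-[C-]#[O+])<-[P](CC[NH:6]1CC[P]2(C)C)(C)C`

B: Where do the geometries in this walk come from?

A: The source of both energies and geometries is OrbMol v2 (a neural network potential).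

B: What sits on the metal?

A: In the starting complex Ru5 holds carbon monoxide and an amine pincer with two dimethylphosphino arms. N6 lies between those arms, joined to each by an ethylene link.

B: And which atoms move?

A: By the drawing, C4-H5 forms, and Ru5-H5 breaks. O3 begins as the ketone oxygen on C4, and the end drawing gives it the negative charge, with the positive charge on Ru5. C4 ends as a stereocentre, drawn as one hand.

B: What kind of step does that make it?

A: The drawing shows a hydride transfer from ruthenium to a carbonyl carbon, which gives an ion pair.

B: The drawing still leaves me with questions. Do the two partners meet before H5 moves? Does H5 leave Ru5 altogether? What becomes of H6 and O3?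

A: Take the three points in turn. The two drawn molecules lie together as one complex at the start. No bond lengths are given for the start and the end, as too few were checked.

B: How does H5 sit between Ru5 and C4 at the top?

A: C4-H5 is 1.66 Å at the top, while Ru5-H5 comes to 1.76 Å at the top. The angle Ru5-H5-C4 measures 146° at the top.

B: And what do N6, H6 and O3 look like there?

A: O3···H6 reads 1.75 Å at the top, and at the top N6-H6 reads 1.03 Å. The angle N6-H6-O3 measures 156° at the top. At the top O3-C4 reads 1.25 Å. Ru5-N6 is 2.19 Å at the top.

B: What do we find at the finish?

A: The drawing leaves it out, but at the end H5 is still held by Ru5 as well. At the end H6 is still on N6 and holds O3, and the two ions lie together as a pair.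

B: Then what about the energies?

A: OrbMol v2 approximates ωB97M-V/def2-TZVPD; a small network trained at that level on similar steps corrected its electronic energies. The electronic energies contain no zero-point energy, and a hydrogen moves in this step. The measure is gas-phase electronic energy, from the first minimum. The path crosses a saddle point 5.6 kcal/mol above the start. Just one starting conformer and arrangement of the partners was followed. The end minus the start comes to -0.5 kcal/mol, and the two count as level.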